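`CC(C)(C(F)(F)F)[C:7]#[CH:2].C[S:1][OH:4]`

What does the barrier of this step amount to once the kind of energy, the level of theory and the medium are each spelled out? Two bonds have to form, C2-H4 and C7-S1, and one has to break, O4-H4, in `CC(C)(C(F)(F)F)[C:7]#[CH:2].C[S:1][OH:4]>>CC(C)(C(F)(F)F)[C:7](=[CH2:2])[S@@:1](C)=[O:4]`. C2 is the alkyne end that carries a hydrogen, C7 is the alkyne carbon bonded to the quaternary carbon with two methyl groups and the trifluoromethyl group, and C2-C7 is drawn triple on the left and double on the right, while S1-O4 goes from single to double. S1 carries a methyl group and O4, and O4 carries H4. The step drawn here, read from left to right, is a syn addition of a sulfenic acid to an alkyne over five centres, giving the vinyl sulfoxide.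

How high does the saddle point stand above the separated molecules? How far does that height move from one kind of energy to the next, from one level to another, and with a solvent around the molecules? Unless the sentence names something else, read every energy as electronic energy at ωB97M-V/def2-TZVP on geometries from B3LYP-D3(BJ)/def2-SVP in the gas phase and every barrier as measured from the separated molecules.

The calculation gives the step a barrier of 13.1 kcal/mol above the separated molecules, in electronic energy at ωB97M-V/def2-TZVP//B3LYP-D3(BJ)/def2-SVP in the gas phase. With zero-point energy included, the step has a barrier of 11.7 kcal/mol above the separated molecules, in electronic energy with zero-point energy at ωB97M-V/def2-TZVP//B3LYP-D3(BJ)/def2-SVP in the gas phase. Enthalpy brings it to a barrier of 11.0 kcal/mol above the separated molecules, in enthalpy at ωB97M-V/def2-TZVP//B3LYP-D3(BJ)/def2-SVP in the gas phase. The move to free energy, in the harmonic treatment, leads to a barrier of 24.4 kcal/mol above the separated molecules, in free energy (harmonic, 1 atm) at ωB97M-V/def2-TZVP//B3LYP-D3(BJ)/def2-SVP in the gas phase.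

The treatment of low modes after Grimme places the entropy of each vibration between that of a harmonic oscillator and that of a free rotor, closer to the rotor the softer the vibration, and it leaves zero-point energy and enthalpy harmonic. That treatment yields a barrier of 25.0 kcal/mol above the separated molecules, in free energy (low modes after Grimme, 1 atm) at ωB97M-V/def2-TZVP//B3LYP-D3(BJ)/def2-SVP in the gas phase. The standard state is the remaining choice, and the harmonic treatment then comes to a barrier of 22.5 kcal/mol above the separated molecules, in free energy (harmonic, 1 M) at ωB97M-V/def2-TZVP//B3LYP-D3(BJ)/def2-SVP in the gas phase. The treatment of low modes comes to a barrier of 23.1 kcal/mol above the separated molecules, in free energy (low modes after Grimme, 1 M) at ωB97M-V/def2-TZVP//B3LYP-D3(BJ)/def2-SVP in the gas phase.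

Next, the geometries stay and the level of theory changes. On the geometries optimised at B3LYP-D3(BJ)/def2-SVP, the saddle point's and those of the minima on both sides, the barrier in electronic energy above the separated molecules in the gas phase comes to 6.9 kcal/mol at B3LYP-D3(BJ)/def2-SVP, 15.2 kcal/mol at B3LYP/6-31G(d), 9.2 kcal/mol at B3LYP-D3(BJ)/def2-TZVP, 15.9 kcal/mol at ωB97X-D/6-311+G(d,p) and 13.1 kcal/mol at ωB97M-V/def2-TZVP. Each level can then be set against the level of the geometry itself. Taking the first of them, in electronic energy in the gas phase, the change from B3LYP-D3(BJ)/def2-SVP to B3LYP/6-31G(d)//B3LYP-D3(BJ)/def2-SVP raises the barrier, counted from the separated molecules, by 8.3 kcal/mol. In the same comparison, in electronic energy in the gas phase, the change from B3LYP-D3(BJ)/def2-SVP to B3LYP-D3(BJ)/def2-TZVP//B3LYP-D3(BJ)/def2-SVP raises the barrier, counted from the separated molecules, by 2.3 kcal/mol. The remaining comparison runs alike: in electronic energy in the gas phase, the change from B3LYP-D3(BJ)/def2-SVP to ωB97X-D/6-311+G(d,p)//B3LYP-D3(BJ)/def2-SVP raises the barrier, counted from the separated molecules, by 9.0 kcal/mol.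

What does a continuum of solvent do to the barrier? With the first solvent, at B3LYP-D3(BJ)/def2-SVP, in electronic energy, a conductor-like polarizable continuum model of acetonitrile in place of the gas phase raises the barrier, counted from the separated molecules, by 2.7 kcal/mol, and at B3LYP-D3(BJ)/def2-SVP, in electronic energy, the SMD (solvation model based on density) continuum model of acetonitrile in place of the gas phase raises the barrier, counted from the separated molecules, by 2.5 kcal/mol. With the second solvent, at B3LYP-D3(BJ)/def2-SVP, in electronic energy, a conductor-like polarizable continuum model of toluene in place of the gas phase raises the barrier, counted from the separated molecules, by 1.6 kcal/mol, and at B3LYP-D3(BJ)/def2-SVP, in electronic energy, the SMD (solvation model based on density) continuum model of toluene in place of the gas phase raises the barrier, counted from the separated molecules, by 1.5 kcal/mol.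

Where does the step lead? The path has a reaction energy of -14.4 kcal/mol between the minima at the two ends of the path, in electronic energy at B3LYP-D3(BJ)/def2-SVP in the gas phase. It also has a reaction energy of -21.6 kcal/mol between the minima at the two ends of the path, in electronic energy at ωB97M-V/def2-TZVP//B3LYP-D3(BJ)/def2-SVP in the gas phase.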